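A: Both sides of this step keep the thiophene ring and its side arm, a secondary amine that carries a pinane cage, and that amine nitrogen stays off the metal throughout.

B: Here is the whole step. `[CoH:1]<-1(<-[C-:4]#[O+])(<-[P:6](C)(C)C)(<-[CH2:2]=[CH:3]1c1csc(CN[C@H]2[C@@H]([C@@H]3C[C@H](C2)C3(C)C)C)c1)<-[C-]#[O+]>>[Co:1](<-[C-]#[O+])(<-[C-:4]#[O+])(<-[P:6](C)(C)C)[C@H:3]([CH3:2])c1csc(c1)CN[C@H]1[C@@H]([C@H]2C([C@H](C2)C1)(C)C)C`

A: What sits on the metal?

B: In the starting complex Co1 bears trimethylphosphine and two carbon monoxide ligands. The vinyl group on the thiophene sits side-on at Co1, and H1 is bonded to the same cobalt.

A: What kind of step is this?

B: What happens here is an insertion of an alkene into a cobalt-hydrogen bond that gives the branched alkyl.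

A: Which atoms move?

B: C2-H1 forms while Co1-H1 and Co1-C2 turn into an agostic contact. On the drawn end, C3 is bonded to Co1, the thiophene ring and C2, and C2 has become a methyl group.

A: Which method gave the numbers?

B: The source of both geometries and energies is OrbMol v2 (a neural network potential); OrbMol v2 aims to copy ωB97M-V/def2-TZVPD, and a small network trained at that level on like steps corrected both geometries and energies.

A: Now the open questions. Does H1 really leave the metal?

B: At the end H1 and C2 are held by Co1 in an agostic contact, which the drawing omits.

A: How do the groups lie around cobalt?

B: The alkene starts lined up with the bond from Co1 to H1. On Co1, P6 starts opposite H1, and at the end it still stands opposite H1. One arrangement of the ligands was computed.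

A: Which spin state applies?

B: The complex was treated as a singlet at all three points.

A: Could another part of the molecule react instead?

B: No other reactive group of the molecule was tested.

A: Take me through the shape, starting with the moving hydrogen.

B: Co1-H1 passes from 1.47 Å through 1.49 Å at the saddle point to 1.63 Å. At the saddle point C2-H1 is 1.66 Å, in the product form 1.22 Å.

A: And the two alkene carbons?

B: Co1-C2 passes from 2.19 Å in the reactant form to 2.12 Å at the saddle point and to 2.13 Å in the product form. At the saddle point Co1-C3 is 2.10 Å, in the product form 1.99 Å. C3-C2 is 1.36 Å in the reactant form, 1.40 Å at the saddle and 1.47 Å in the product form.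

A: What do the spectator ligands do?

B: Co1-P6 stands at 2.18 Å in the transition structure, against 2.20 Å in the reactant form and 2.14 Å in the product form. In the reactant form Co1-C4 is 1.76 Å, at the transition state 1.78 Å, in the product form 1.81 Å.

A: And the energies?

B: Gas-phase electronic energy is meant, counted from the starting minimum. The step crosses an activation barrier of 1.2 kcal/mol. The barrier rests on a single starting conformer. Counted from the start, the final form is 2.8 kcal/mol lower.

A: How far can we trust those figures?

B: In one direction, forward or back, the barrier lies near the error of the method. Electronic energies include no zero-point energy, and a hydrogen moves in this step. The calculation did not choose which carbon ends on cobalt; the drawing set it.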